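`[CH2:1]=[NH+:5][CH2-:3].CC(=O)N(C)[CH:4]=[CH2:9]>>CC(=O)N(C)[C@H:4]1[CH2:3][NH:5][CH2:1][CH2:9]1`

`[CH2:1]=[NH+:5][CH2-:3].CC(C)(C)[CH:4]=[CH2:9]>>CC(C)(C)[C@H:4]1[CH2:3][NH:5][CH2:1][CH2:9]1`

One class holds both reactions shown: taken from left to right as drawn, either one is a 1,3-dipolar cycloaddition of an azomethine ylide to an alkene.

The one change between the two structures is the group on C4: an acetyl(methyl)amino group in the acetyl(methyl)amino member, a tert-butyl group in the tert-butyl member. On the left-hand side of each reaction stand two molecules. One is the same in both, the azomethine ylide, a chain of C1, N5 and C3 with a double bond C1-N5, a positive charge on N5 and a negative charge on C3. The other is a terminal alkene with its double bond C9-C4, where C9 is a methylene end and C4 carries the group. On the right-hand side stands one neutral molecule, a saturated ring of five atoms, running C1, N5, C3, C4, C9 and back to C1, with a hydrogen on N5. Two bonds are new there: C1-C9 and C3-C4. C1-N5 drops to a single bond, and C9-C4 drops to a single bond. On the left the group sits directly on C4, an atom of the alkene double bond. On the right it sits on that same atom, now a ring carbon and one end of the new bond C3-C4. In the acetyl(methyl)amino member the group's nitrogen is the atom attached to C4, in the tert-butyl member its central carbon.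

Lower means more negative or less positive, and a lower member is named only where the two differ by more than 1.0 kcal/mol; both reaction energies are defined alike: the difference between the separate, relaxed molecules of the two sides, with the left-hand side subtracted; the four numbers rest on the structures optimised at B3LYP-D3(BJ)/def2-SVP, on which the harmonic frequencies are computed at the same level; the reaction energies compared come from the single level B3LYP-D3(BJ)/def2-SVP, for the gas phase; in the free energies the temperature is 298.15 K and each molecule is an ideal gas at 1 atm; both reactions join two molecules into one; the entropy lost with the free motion of two molecules enters only the free energy, with a plus sign.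

The acetyl(methyl)amino member's reaction energy in electronic energy amounts to -62.1 kcal/mol, the tert-butyl member's to -65.5 kcal/mol; the difference comes to 3.4 kcal/mol, and the lower value belongs to the tert-butyl member.

In free energy the reaction energy of the acetyl(methyl)amino member is -43.8 kcal/mol and that of the tert-butyl member -46.5 kcal/mol; the two differ by 2.7 kcal/mol, with the tert-butyl member the lower.

The difference, the tert-butyl member's reaction energy less the acetyl(methyl)amino member's, is what a formal exchange would cost or give: the tert-butyl member's reaction forwards together with the acetyl(methyl)amino member's backwards.

From electronic energy to free energy, +18.3 kcal/mol is the shift of the acetyl(methyl)amino member's reaction energy and +19.0 kcal/mol that of the tert-butyl member's; the difference reads -3.4 kcal/mol in electronic energy and -2.7 kcal/mol in free energy and so changes by 0.7 kcal/mol.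

From 354 reactions of this class 381 pairs were formed and counted: one reaction energy shifts by 18.6 kcal/mol and a pair's difference by 0.5 kcal/mol (median sizes); in eight pairs out of ten the difference changes by 1.0 kcal/mol at most; for the 298 pairs that can be ranked in electronic energy, the ranking in free energy is the same in 278, reversed in none and too close to call in 20; this pair is part of that count.

Looking ahead to the next pair of this class, estimate the difference in free energy by the one in electronic energy; eight times out of ten the two lie within 1.0 kcal/mol; the lower member stays the lower in 278 of 298 pairs that can be ranked; the 0.5 kcal/mol of a difference compares with 18.6 kcal/mol for a reaction energy on its own: at least double; the accuracy of the harmonic treatment is not what these counts test.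

This pair: a change of 0.7 kcal/mol in the difference, within the 1.0 kcal/mol that covers eight pairs in ten; and the tert-butyl member keeps the lower reaction energy from electronic energy to free energy.

How often such an estimate holds was counted on some computed cases of the class; for further cases it may hold less often.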